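`CC(C)(C)[C:1]1=[C:8](C)[CH2:6][C:4](=[O:9])[CH2:7]1`

Note to self: read the drawing first. The ketone ring has five atoms. C4 carries the carbonyl oxygen O9 and sits between the methylene carbons C6 and C7. C1 bears a tert-butyl group, C8 bears a methyl group, and these two carbons share the ring double bond. C7 is attached to C1, and C6 is attached to C8.

The reaction as drawn: `CC(C)(C)[C:1]1=[C:8](C)[CH2:6][C:4](=[O:9])[CH2:7]1>>CC(C)(C)[C:1]([C:8](C)=[CH2:6])=[CH2:7].[C-:4]#[O+:9]`.

The step drawn here, read from left to right, is a cheletropic loss of carbon monoxide from a cyclic ketone to a diene.

Reading the bonds: C7-C4 breaks, C6-C4 breaks, C7-C1 rises to a double bond, C8-C6 rises to a double bond, and C1-C8 drops to a single bond. C4 leaves with O9.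

The forecaster reasoned that the alkyl groups would do little to the energetics, since their effects on ring and diene would roughly cancel. The forecaster reasoned that the saddle point would have to pay for breaking two carbon-carbon single bonds while gaining only the carbon-oxygen triple bond and diene conjugation. The forecaster expected the fragmentation to be thermally difficult. The forecaster thought the reaction would be uphill, since a stable ring would turn into two fragments and the diene would be twisted.

One convention first: unless something else is named, an energy here is an electronic energy at ωB97M-V/def2-TZVP on geometries from B3LYP-D3(BJ)/def2-SVP in the gas phase, and a barrier is counted from the reactant at its lowest located minimum.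

The calculation finds a barrier in electronic energy above the reactant at its lowest located minimum at ωB97M-V/def2-TZVP//B3LYP-D3(BJ)/def2-SVP in the gas phase that comes to 60.3 kcal/mol. On the height of the climb: the blind forecast of 47.0 kcal/mol for the barrier in electronic energy above the reactant at its lowest located minimum at ωB97M-V/def2-TZVP//B3LYP-D3(BJ)/def2-SVP in the gas phase lies 13.3 kcal/mol under the calculated value.

Now the same saddle point in other kinds of energy. With zero-point energy included, there is a barrier in electronic energy with zero-point energy above the reactant at its lowest located minimum at ωB97M-V/def2-TZVP//B3LYP-D3(BJ)/def2-SVP in the gas phase that comes to 58.4 kcal/mol.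

The enthalpy of activation is the difference in enthalpy between the transition state and the reactant, with zero-point and thermal terms counted at each end.

Enthalpy shows a barrier in enthalpy above the reactant at its lowest located minimum at ωB97M-V/def2-TZVP//B3LYP-D3(BJ)/def2-SVP in the gas phase that comes to 58.5 kcal/mol. Free energy comes next, as a barrier in free energy (harmonic, 1 atm) above the reactant at its lowest located minimum at ωB97M-V/def2-TZVP//B3LYP-D3(BJ)/def2-SVP in the gas phase that comes to 58.4 kcal/mol. A different treatment of the low modes yields a barrier in free energy (low modes after Grimme, 1 atm) above the reactant at its lowest located minimum at ωB97M-V/def2-TZVP//B3LYP-D3(BJ)/def2-SVP in the gas phase that comes to 58.3 kcal/mol. The change of standard state brings a barrier in free energy (low modes after Grimme, 1 M) above the reactant at its lowest located minimum at ωB97M-V/def2-TZVP//B3LYP-D3(BJ)/def2-SVP in the gas phase that comes to 58.3 kcal/mol.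

Now the zero of the count. From the minimum at the reactant end of the path, the calculation has a barrier in electronic energy above the minimum at the reactant end of the path at ωB97M-V/def2-TZVP//B3LYP-D3(BJ)/def2-SVP in the gas phase that comes to 60.3 kcal/mol.

Last, where the step leads. The step ends with a reaction energy in electronic energy between the separate, relaxed molecules of the two sides at ωB97M-V/def2-TZVP//B3LYP-D3(BJ)/def2-SVP in the gas phase that comes to 26.6 kcal/mol. The blind forecast of 14.0 kcal/mol for the reaction energy in electronic energy between the separate, relaxed molecules of the two sides at ωB97M-V/def2-TZVP//B3LYP-D3(BJ)/def2-SVP in the gas phase lies 12.6 kcal/mol under the calculated value. The path carries a reaction energy in electronic energy between the minima at the two ends of the path at ωB97M-V/def2-TZVP//B3LYP-D3(BJ)/def2-SVP in the gas phase that comes to 25.4 kcal/mol. The path also carries a reaction energy in electronic energy between the minima at the two ends of the path at B3LYP-D3(BJ)/def2-SVP in the gas phase that comes to 30.3 kcal/mol.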